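Of the bonds to be made and broken in `C[Si](C)(C)C[C:1]1=[CH:5][C:9](=O)[C@@H:3]1C>>C[Si](C)(C)C/[C:1](=[CH:3]/C)[CH:5]=[C:9]=O`, C9-C3 is the one that breaks, and no new bond joins two atoms that stand apart on the left. The step drawn here, read from left to right, is an electrocyclic ring opening of a cyclobutenone to a vinylketene. On the left sits a four-membered ring ketone with one double bond in the ring and two substituents. In it, C9 is the carbonyl carbon, bonded to C5 and C3, while C1 is double-bonded to C5 and singly bonded to C3. C5 carries one hydrogen. C1 carries a methylene group that leads to a silicon atom with three methyl groups. C3 carries one hydrogen and a methyl group, and it is the one stereocentre of the molecule as drawn. On the right sits an open chain with no ring. C9 is now the central carbon of the ketene, and C9-C5 rises to a double bond. C5-C1 drops to a single bond. C1-C3 rises to a double bond. C3 is now an alkene carbon, and the stereocentre is gone. The new double bond is drawn with the methyl group of C3 on the same side as C5 and opposite the silicon-bearing methylene group. The two levels differ in how the energy is computed, not in the structures: the geometries are those of B3LYP-D3(BJ)/def2-SVP; electronic energies in the gas phase are used throughout; by reaction energy is meant the difference between the reactant and the product, each at its lowest located minimum. The reaction energy of this step is 1.1 kcal/mol at M06-2X/def2-TZVP, 3.6 kcal/mol at ωB97M-V/def2-TZVP, a shift of +2.5 kcal/mol. For this class (919 counted steps), the shift has a median of +2.5 kcal/mol, eight of ten from +2.0 kcal/mol to +3.1 kcal/mol; this step is among those counted and lies inside that span. On a further step of the class, add 2.5 kcal/mol to the value at M06-2X/def2-TZVP, and the result estimates that step's reaction energy at ωB97M-V/def2-TZVP, with a margin of 0.6 kcal/mol, that span's farthest reach from its median; such a margin covers the move from one level to the other and says nothing of the error left at the second. Worked on this step, 1.1 kcal/mol plus 2.5 kcal/mol makes 3.6 kcal/mol: the value at ωB97M-V/def2-TZVP, to the tenth.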